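Bonds to make and break, read off `C[O:3][C@@H:6](O)[CH:4]=[C:7](C)C>>C[O:3][C:7](C)(C)/[CH:4]=[CH:6]/O`: C7-O3 forms and C6-O3 breaks. In this step a carbon-oxygen bond forms, a carbon-oxygen bond breaks, a carbon-carbon single bond becomes a double bond and a carbon-carbon double bond becomes a single bond; the steps of its class, steps that start from one molecule, taken from two public data sets and computed anew, all share this pattern of bonds between the same elements. Membership goes by the changing bonds and by which of them share an atom, not by what else the molecule bears; the largest member has 10 non-hydrogen atoms.

Now the molecule itself. The reactant is a hemiacetal that also carries an alkene: C6 is a stereocentre with O3, a hydroxyl group, one hydrogen and C4 on it. O3 is a methoxy oxygen, bonded to its methyl group and to C6. C4 bears one hydrogen and is doubly bonded to C7, and C7 carries two methyl groups and has no hydrogen of its own. Read along the chain, the atoms in play are O3, C6, C4 and C7, with O3 and C7 unbonded at the two ends. O3 is the shared atom of the two carbon-oxygen bonds that change, and C4 is the shared atom of the two carbon-carbon bonds that change. At the saddle point these reacting atoms form a ring of four atoms. In the same step C7-C4 drops to a single bond and C6-C4 rises to a double bond. The product is an enol that also holds an ether, with its new double bond drawn trans, C7 and the hydroxyl group on opposite sides. C7 now bears O3, two methyl groups and C4. C6 now bears the hydroxyl group and one hydrogen, and the stereocentre of the reactant is gone.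

Both barriers count from the minimum at the reactant end of the path, at B3LYP-D3(BJ)/def2-SVP in the gas phase, with geometries and harmonic frequencies of that level; in this class one molecule passes through the saddle point. The zero-point energy is the vibrational energy left at absolute zero; the saddle point's share less the starting point's is added to the electronic barrier. A correction of -2.7 kcal/mol leads from this step's barrier of 56.5 kcal/mol in electronic energy to 53.8 kcal/mol with zero-point energy. Four in five of 284 counted steps of the class show a correction from -3.2 kcal/mol to -1.6 kcal/mol, median -2.5 kcal/mol; this step's correction lies inside that range. A margin of 0.9 kcal/mol around the electronic barrier less 2.5 kcal/mol took in at least four in five of these steps: keep it for a further step. Applied here the rule yields 54.0 kcal/mol, the calculation 53.8 kcal/mol; that leaves 0.2 kcal/mol, which is inside the margin.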